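`O[N:2]=[N+:8]=[N-:7].O=[C:9]=[NH:6]`

Start with the ring. Five atoms take part: N2, N8 and N7 from the azide partner, C9 and N6 from the isocyanic acid partner. Going round, the ring runs N2, N8, N7, C9, N6 and back to N2. The whole reaction is `O[N:2]=[N+:8]=[N-:7].O=[C:9]=[NH:6]>>O=[c:9]1[n:7][n:8][n:2](O)[nH:6]1`.

The three-nitrogen partner is `O[N:2]=[N+:8]=[N-:7]`. Its N2 carries a hydroxyl group, the middle atom N8 is drawn with a positive charge, and the end atom N7 with a negative one. The other partner is `O=[C:9]=[NH:6]`. Here C9 sits between an oxygen atom and N6, and N6 carries one hydrogen. The product is `O=[c:9]1[n:7][n:8][n:2](O)[nH:6]1`, a five-membered ring that keeps the carbonyl oxygen on C9, the hydroxyl group on N2 and the hydrogen on N6.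

Two bonds are needed to close that ring. C9-N7 forms between the carbon and the charged end of the azide. N2-N6 forms between the two nitrogen atoms that carry the hydroxyl group and the hydrogen. No bond of either partner is broken outright. The ring is stitched from two ends of one molecule onto two neighbouring atoms of the other.

That leaves several things open for someone who wants to judge this ring closure. How high is the climb? Where on the path does the top lie? What do the two new bonds look like close to the top, and what do they look like near the product end? Does the path hold a resting place between the two bond formations?

Some conventions come before any number. On energies, what follows is electronic energy at B3LYP-D3(BJ)/def2-SVP in the gas phase wherever nothing else is named, with each barrier counted from the complex of the two partners. On the bonds, bond orders are Wiberg bond orders in the IAO basis and charges are IAO charges.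

The height comes next. For the closure of the five-atom ring the calculation gives a barrier of 42.5 kcal/mol in electronic energy above the complex of the two partners at B3LYP-D3(BJ)/def2-SVP in the gas phase. With the second method on the same geometry the calculation gives a barrier of 45.6 kcal/mol in electronic energy above the complex of the two partners at ωB97M-V/def2-TZVP//B3LYP-D3(BJ)/def2-SVP in the gas phase.

Now the position of the top. According to the calculation, the transition state lies at 44% of the stretch of the path in which the bonds change. On the question of a resting place, the calculation finds that the path runs in one stage.

Now walk along the path and watch the two gaps between the partners, carbon to nitrogen on one side and nitrogen to nitrogen on the other. The place to stop is a little beyond the top. In the calculation, 52% into the stretch of the path in which the bonds change, the electronic energy at B3LYP-D3(BJ)/def2-SVP in the gas phase stands at 41.5 kcal/mol above the complex of the two partners; C9-N7 is 1.83 Å long (bond order 0.53), N2-N6 is 1.96 Å long (0.47).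

The two markers for the new bonds lie close to this stop. By the calculation, C9-N7 is half changed at 50% of the stretch of the path in which the bonds change, and N2-N6 is half changed at 55% of that stretch.

What remains is the product end of the stretch. The things to look at there are the same two distances, their bond orders, and the energy that is still left above the starting complex. In the calculation, 96% into the stretch of the path in which the bonds change, the electronic energy at B3LYP-D3(BJ)/def2-SVP in the gas phase stands at 12.1 kcal/mol above the complex of the two partners; C9-N7 is 1.48 Å long (bond order 0.94), N2-N6 is 1.51 Å long (0.93).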